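The drawn structures come first: `O=C(O)COc1cc[c:1]([CH2:3]n2ccnc2)cc1.O=C1c2ccccc2C(=O)[N:9]1[O:7]>>O=C(O)COc1cc[c:1]([CH:3]n2ccnc2)cc1.O=C1c2ccccc2C(=O)[N:9]1[OH:7]`. The substrate is a benzene ring with two groups para to each other. One is an ether oxygen that carries a chain ending in a carboxylic acid. The other, at C1, is the methylene carbon C3, which bears H3 and is joined to a ring nitrogen of an imidazole. The phthalimide oxyl has a five-membered imide ring fused to a benzene ring. Its nitrogen N9 stands between the two carbonyl groups and carries O7. Between the two sides of the drawing, the C3-H3 bond breaks and the new H3-O7 bond forms.

The drawing shows a hydrogen atom transfer to the phthalimide N-oxyl radical.

The forecaster was shown the structures, the bonds that change, the method and the questions, but no number. The forecaster reasoned that the radical left at C3 should be delocalised into the ring through C1. It expected further stabilisation from the lone pair and pi system of the attached azole nitrogen, and it thought the para ether oxygen would add a little more. The forecaster concluded that this carbon-hydrogen bond should be weaker than an ordinary benzylic one. The forecaster judged the oxygen-hydrogen bond of the hydroxyimide to be fairly strong for its class. The forecaster reasoned that the oxyl should be electrophilic and the substrate electron rich, so the transition state should benefit from polar charge transfer toward the imide. Imidazole was thought to be somewhat inductively withdrawing, and that should offset the effect slightly. The forecaster argued that the stabilised oxygen of the radical should not be very reactive. The forecaster judged the electronic barrier from these effects.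

The forecaster pictured a roughly central transition state. It reasoned that an oxygen-hydrogen bond should be intrinsically shorter than a carbon-hydrogen bond, so a central geometry would place the forming H3-O7 distance under the breaking C3-H3 distance.

For the energies that come next, energies are gas-phase electronic energy, measured from the complex of the two partners. Energies and coordinates stem from OrbMol v2, which is a neural network potential. The potential imitates ωB97M-V with def2-TZVPD. A small network taught on like steps at the potential's target DFT level adjusted the electronic energies and left the geometries unchanged.

The calculation gives the step a 22.7 kcal/mol barrier. The blind guess of 13.0 kcal/mol for the barrier lies 9.7 kcal/mol under the calculated value. Just one starting arrangement and conformer of the partners was followed.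

The geometry begins with the bond from C3 into the ring, which shows C1-C3 measuring 1.52 Å at the start of the path, a C1-C3 distance of 1.47 Å at the saddle point and a C1-C3 distance of 1.41 Å at the path's product end. On the imide side, the optimised structures have N9-O7 measuring 1.25 Å at the path's start, an N9-O7 distance of 1.32 Å at the saddle and an N9-O7 distance of 1.36 Å in the path's last minimum.

The forming bond shows an H3-O7 distance of 0.97 Å in the path's last minimum and an H3-O7 distance of 1.23 Å at the transition state. The guess of 1.21 Å for H3-O7 is 0.02 Å shorter than the calculated value.

The breaking bond has a C3-H3 length of 1.09 Å at the reactant end and a C3-H3 distance of 1.32 Å at the transition state. The guess of 1.30 Å for C3-H3 is 0.02 Å shorter than the calculated value. Zero-point energy is left out of the electronic energies, and a hydrogen moves in this step.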